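`C/[C:3](c1c(F)c(F)c(F)c(F)c1F)=[S+:9]\[O-:5].C[C:8]#[C:1]Br>>C[C@@:3]1(c2c(F)c(F)c(F)c(F)c2F)[S:9][O:5][C:8](C)=[C:1]1Br`

`C/[C:3](c1ccc(Cl)cc1)=[S+:9]\[O-:5].C[C:8]#[C:1]Br>>C[C@@:3]1(c2ccc(Cl)cc2)[S:9][O:5][C:8](C)=[C:1]1Br`

Read from left to right, both reactions drawn here are of one class: each is a 1,3-dipolar cycloaddition of a sulfine (a thiocarbonyl oxide) to an alkyne.

The alkyne is the same in the pentafluorophenyl member and the 4-chlorophenyl member: C8 and C1 are joined by a triple bond, C8 carries a methyl group and C1 carries a bromine atom. The sulfine core is also shared. In each sulfine, C3 is double-bonded to S9, which bears a formal positive charge, and S9 is singly bonded to O5, which bears a formal negative charge. C3 also carries a methyl group and an aryl ring. In both reactions two bonds form, C3-C1 and O5-C8, and no bond is drawn as breaking. C3-S9, double in the sulfine, is a single bond in the product, and C1-C8, triple in the alkyne, is a double bond there. The one group that is changed is the aryl ring. In the pentafluorophenyl member, each of the five ring carbons not attached to C3 bears a fluorine atom. In the 4-chlorophenyl member, a chlorine atom stands on the ring carbon opposite the point of attachment, and the other four of these ring carbons bear hydrogen. This ring sits directly on C3, an atom at which a new bond forms. Each product is an uncharged five-membered ring, running C3, S9, O5, C8, C1 and back to C3.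

The zero of both barriers is the separated molecules; each structure is optimised at B3LYP-D3(BJ)/def2-SVP, and the harmonic frequencies are computed on it at the same level; every barrier below is computed at B3LYP-D3(BJ)/def2-SVP in the gas phase; two barriers that lie 1.0 kcal/mol or less apart count as too close to call; to get the zero-point-corrected energy, the harmonic vibrations' zero-point energy is added to the electronic energy. In electronic energy the barrier is 11.8 kcal/mol for the pentafluorophenyl member and 10.5 kcal/mol for the 4-chlorophenyl member: the 4-chlorophenyl member has the lower one, by 1.3 kcal/mol. The pentafluorophenyl member's barrier stands at 12.8 kcal/mol and the 4-chlorophenyl member's at 11.5 kcal/mol in the zero-point-corrected energy: the 4-chlorophenyl member has the lower one, by 1.3 kcal/mol. From electronic energy to the zero-point-corrected energy the pentafluorophenyl member's barrier moves by +1.0 kcal/mol and the 4-chlorophenyl member's by +1.0 kcal/mol: taken as the 4-chlorophenyl member's barrier less the pentafluorophenyl member's, the gap is -1.3 kcal/mol before the change and after, no move to the tenth. Across 562 counted pairs of 457 reactions in this class, a single barrier moves by a median of 1.0 kcal/mol, the gap of a pair by a median of 0.1 kcal/mol, signs left aside; eight of ten gaps keep within 0.3 kcal/mol; of the 276 pairs whose gap is called in electronic energy, the order is kept in the zero-point-corrected energy by 256, turned round by none and too close to call for 20; the count holds this pair too. When a further pair of the class is taken up, the gap in the zero-point-corrected energy is usually found within 0.3 kcal/mol of the gap in electronic energy; a barrier by itself moves by 1.0 kcal/mol in the median, at least twice as far as a gap (0.1 kcal/mol); none of these numbers says how accurate the harmonic treatment is. For this pair the gap's move is 0.0 kcal/mol: within the 0.3 kcal/mol of eight in ten; and the order stands: the lower barrier is the 4-chlorophenyl member's in electronic energy and in the zero-point-corrected energy.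

How often such an estimate holds was counted on some computed cases of the class; for further cases it may hold less often.

A basis as small as def2-SVP describes oxidised sulfur poorly. Outside that comparison, on the same geometries, the more reliable ωB97M-V/def2-TZVP gives electronic barriers of 21.8 kcal/mol for the pentafluorophenyl member and 19.9 kcal/mol for the 4-chlorophenyl member.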